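Student: How high is the barrier for this step, and what exactly does that number mean?

Tutor: Start with the drawing: `CC(=O)O[C:6]1=[CH:7][CH2:2][S:8](=O)(=O)[C@H:3]1C>>CC(=O)O/[C:6]([CH:7]=[CH2:2])=[CH:3]/C.O=[S:8]=O`. The reactant is a five-membered ring whose sulfur carries two oxygens. C6 bears an acetoxy group through oxygen, and C3 next to it bears a methyl group and is bonded to S8. C2, on the other side of S8, is a plain methylene carbon, and C7 joins it to C6 by way of the ring double bond. The step drawn here, read from left to right, is a cheletropic loss of sulfur dioxide from a 3-sulfolene to a diene. Reading the two sides against each other, C2-S8 and C3-S8 break. C2-C7 and C6-C3 each rise to a double bond, while C7-C6 drops to a single bond.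

From these structures the forecaster pictured both carbon-sulfur bonds breaking at once in a single transition state. It reasoned that the acetoxy group should stabilise that transition state and nudge the barrier down slightly. The forecaster argued that the methyl group should weaken C3-S8 a little. Neither group was thought to be strongly activating, so the forecaster expected a barrier typical of thermal loss of sulfur dioxide. For the energy of the whole step, the forecaster reasoned that two carbon-sulfur bonds would be traded for one extra carbon-carbon pi bond. It expected the conjugated diene to compensate only in part, so the step should be uphill in electronic energy alone.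

Now for the numbers, and a convention comes with them. Unless something else is named, an energy here is an electronic energy at ωB97M-V/def2-TZVP on geometries from B3LYP-D3(BJ)/def2-SVP in the gas phase, and a barrier is counted from the reactant at its lowest located minimum. On that footing the calculation arrives at a barrier in electronic energy above the reactant at its lowest located minimum at ωB97M-V/def2-TZVP//B3LYP-D3(BJ)/def2-SVP in the gas phase that comes to 37.3 kcal/mol. The blind forecast of 31.0 kcal/mol for the barrier in electronic energy above the reactant at its lowest located minimum at ωB97M-V/def2-TZVP//B3LYP-D3(BJ)/def2-SVP in the gas phase came out 6.3 kcal/mol too low.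

Your question about meaning starts with the zero of the count. The minimum at the reactant end of the path is a starting point of its own. From there the climb comes out as a barrier in electronic energy above the minimum at the reactant end of the path at ωB97M-V/def2-TZVP//B3LYP-D3(BJ)/def2-SVP in the gas phase that comes to 37.3 kcal/mol.

Next, keep the structures and change the method applied to them. On the geometries optimised at B3LYP-D3(BJ)/def2-SVP, the saddle point's and those of the minima on both sides, the barrier in electronic energy above the reactant at its lowest located minimum in the gas phase comes to 22.2 kcal/mol at B3LYP-D3(BJ)/def2-SVP, 35.2 kcal/mol at M06-2X/def2-TZVP, 30.1 kcal/mol at PBE0-D3(BJ)/def2-SVP, 31.7 kcal/mol at ωB97X-D/def2-SVP and 37.3 kcal/mol at ωB97M-V/def2-TZVP. Each entry can be set against the level that produced the geometries. Going from B3LYP-D3(BJ)/def2-SVP to PBE0-D3(BJ)/def2-SVP//B3LYP-D3(BJ)/def2-SVP, in electronic energy in the gas phase, raises the barrier, counted from the reactant at its lowest located minimum, by 7.9 kcal/mol. Then, going from B3LYP-D3(BJ)/def2-SVP to ωB97X-D/def2-SVP//B3LYP-D3(BJ)/def2-SVP, in electronic energy in the gas phase, raises the barrier, counted from the reactant at its lowest located minimum, by 9.5 kcal/mol. And lastly, going from B3LYP-D3(BJ)/def2-SVP to M06-2X/def2-TZVP//B3LYP-D3(BJ)/def2-SVP, in electronic energy in the gas phase, raises the barrier, counted from the reactant at its lowest located minimum, by 13.1 kcal/mol.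

And where does the step lead? The path ends with a 16.7 kcal/mol reaction energy in electronic energy between the minima at the two ends of the path at ωB97M-V/def2-TZVP//B3LYP-D3(BJ)/def2-SVP in the gas phase. Beside it stands a 2.2 kcal/mol reaction energy in electronic energy between the minima at the two ends of the path at B3LYP-D3(BJ)/def2-SVP in the gas phase. One more count remains. That count delivers an 18.5 kcal/mol reaction energy in electronic energy between the separate, relaxed molecules of the two sides at ωB97M-V/def2-TZVP//B3LYP-D3(BJ)/def2-SVP in the gas phase. The blind forecast of 13.0 kcal/mol for the reaction energy in electronic energy between the separate, relaxed molecules of the two sides at ωB97M-V/def2-TZVP//B3LYP-D3(BJ)/def2-SVP in the gas phase came out 5.5 kcal/mol too low.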